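I begin with the drawing: `[CH:9]#[N+:6][NH-:7].c1ccc([C:5](C2CC2)=[O:4])cc1>>c1ccc([C@:5]2(C3CC3)[NH:7][N:6]=[CH:9][O:4]2)cc1`. On the left, C9 carries one hydrogen and is triple-bonded to N6, which bears a formal positive charge. N7 stands next to N6 and carries one hydrogen and a formal negative charge. In the other molecule, C5 is a carbonyl carbon. It carries a phenyl ring and a cyclopropyl ring, and O4 is its oxygen. Two bonds must form: C9-O4 and N7-C5. O4-C5 drops to a single bond. C9-N6 is drawn triple on the left and double on the right. The product has a five-membered ring made of O4, C5, N7, N6 and C9.

The step drawn here, read from left to right, is a 1,3-dipolar cycloaddition of a nitrile imine to a carbonyl group.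

How high is the barrier of this step? How far does that figure move when I change the kind of energy? How far does it move when I change the level, or bring in a solvent? I need a convention before I can answer, and I fix it now: unless something else is named, an energy here is an electronic energy at ωB97M-V/def2-TZVP on geometries from B3LYP-D3(BJ)/def2-SVP in the gas phase and a barrier is counted from the separated molecules. The calculation gives a barrier that comes to 9.8 kcal/mol in electronic energy above the separated molecules at ωB97M-V/def2-TZVP//B3LYP-D3(BJ)/def2-SVP in the gas phase.

Now I go through the kinds of energy, one at a time. With zero-point energy, the step has a barrier that comes to 10.8 kcal/mol in electronic energy with zero-point energy above the separated molecules at ωB97M-V/def2-TZVP//B3LYP-D3(BJ)/def2-SVP in the gas phase. Enthalpy comes next, with a barrier that comes to 10.2 kcal/mol in enthalpy above the separated molecules at ωB97M-V/def2-TZVP//B3LYP-D3(BJ)/def2-SVP in the gas phase. For free energy I find a barrier that comes to 22.6 kcal/mol in free energy (harmonic, 1 atm) above the separated molecules at ωB97M-V/def2-TZVP//B3LYP-D3(BJ)/def2-SVP in the gas phase.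

The low modes are the next thing to settle. The treatment after Grimme gives each vibration an entropy between that of a harmonic oscillator and that of a free rotor, the softer the vibration the closer to the rotor, and it leaves zero-point energy and enthalpy harmonic. With that treatment I get a barrier that comes to 23.0 kcal/mol in free energy (low modes after Grimme, 1 atm) above the separated molecules at ωB97M-V/def2-TZVP//B3LYP-D3(BJ)/def2-SVP in the gas phase.

The standard state is my last switch among the kinds. The harmonic route now gives a barrier that comes to 20.7 kcal/mol in free energy (harmonic, 1 M) above the separated molecules at ωB97M-V/def2-TZVP//B3LYP-D3(BJ)/def2-SVP in the gas phase. The route through the low modes gives a barrier that comes to 21.1 kcal/mol in free energy (low modes after Grimme, 1 M) above the separated molecules at ωB97M-V/def2-TZVP//B3LYP-D3(BJ)/def2-SVP in the gas phase.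

Next I keep the geometries and change the level. Side by side, the barrier in electronic energy above the separated molecules in the gas phase, always with the saddle point and the minima on both sides as optimised at B3LYP-D3(BJ)/def2-SVP, comes to 7.8 kcal/mol at B3LYP-D3(BJ)/def2-SVP, 14.3 kcal/mol at B3LYP/6-31G(d), 12.1 kcal/mol at M06-2X/def2-TZVP and 9.8 kcal/mol at ωB97M-V/def2-TZVP. I spell out two of these comparisons. From B3LYP-D3(BJ)/def2-SVP to B3LYP/6-31G(d)//B3LYP-D3(BJ)/def2-SVP the barrier, counted from the separated molecules, rises by 6.5 kcal/mol; both barriers are in electronic energy in the gas phase. In the second comparison, from B3LYP-D3(BJ)/def2-SVP to M06-2X/def2-TZVP//B3LYP-D3(BJ)/def2-SVP the barrier, counted from the separated molecules, rises by 4.3 kcal/mol; both barriers are in electronic energy in the gas phase.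

The solvent comes last, and I take two solvents with two continuum models each. Going from the gas phase to a conductor-like polarizable continuum model of acetonitrile at B3LYP-D3(BJ)/def2-SVP, in electronic energy, raises the barrier, counted from the separated molecules, by 3.3 kcal/mol, and going from the gas phase to the SMD (solvation model based on density) continuum model of acetonitrile at B3LYP-D3(BJ)/def2-SVP, in electronic energy, raises the barrier, counted from the separated molecules, by 2.4 kcal/mol. For the other solvent, going from the gas phase to a conductor-like polarizable continuum model of toluene at B3LYP-D3(BJ)/def2-SVP, in electronic energy, raises the barrier, counted from the separated molecules, by 1.8 kcal/mol, and going from the gas phase to the SMD (solvation model based on density) continuum model of toluene at B3LYP-D3(BJ)/def2-SVP, in electronic energy, raises the barrier, counted from the separated molecules, by 1.3 kcal/mol.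

Where does the step lead? The step shows a reaction energy of -34.4 kcal/mol in electronic energy between the minima at the two ends of the path at B3LYP-D3(BJ)/def2-SVP in the gas phase. It also shows a reaction energy of -43.3 kcal/mol in electronic energy between the minima at the two ends of the path at ωB97M-V/def2-TZVP//B3LYP-D3(BJ)/def2-SVP in the gas phase.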